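`Cl[C:6]1=[CH:4][CH:8]=[CH:9]CC1.O=[N+]([O-])[C:5]#[C:1]C(F)(F)F`

What does the one group on C6 do to this step? I write the chloro member down: `Cl[C:6]1=[CH:4][CH:8]=[CH:9]CC1.O=[N+]([O-])[C:5]#[C:1]C(F)(F)F>>O=[N+]([O-])[C:5]1=[C:1](C(F)(F)F)[C@@:6]2(Cl)CC[C@@H:9]1[CH:8]=[CH:4]2`. I write the methyl member beside it: `C[C:6]1=[CH:4][CH:8]=[CH:9]CC1.O=[N+]([O-])[C:5]#[C:1]C(F)(F)F>>C[C@:6]12CC[C@H:9]([CH:8]=[CH:4]1)[C:5]([N+](=O)[O-])=[C:1]2C(F)(F)F`. The two differ in the group on C6 and in nothing else. I read the ring first. C6, C4, C8 and C9 make up the diene, with C6 and C9 at its ends. The partner is the same in both: C5 bears the nitro group, C1 bears the trifluoromethyl group. Two bonds form, C6-C1 and C9-C5. C4-C8 rises to a double bond. C6-C4 drops to a single bond. C8-C9 drops to a single bond. C1-C5 drops from a triple to a double bond. I settle the position now: the varied group sits directly on an atom that gains a bond.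

That leaves me with a few questions. Does a change right on a bond-forming carbon move the barrier, and by how much? What happens at C6 itself? What happens at the two new bonds? Where does the step end?

I start with the barrier, and I fix the terms: unless something else is named, barriers are counted from the separated molecules and given in electronic energy, in the gas phase, at ωB97M-V/def2-TZVP//B3LYP-D3(BJ)/def2-SVP. For this pair, from the methyl member to the chloro member the barrier in electronic energy above the separated molecules at ωB97M-V/def2-TZVP//B3LYP-D3(BJ)/def2-SVP in the gas phase goes up by 2.7 kcal/mol, from 6.8 kcal/mol to 9.5 kcal/mol.

Now I go to the transition states, and I fix the terms here too: the charges are IAO charges and the bond orders are of Wiberg's kind, in the IAO basis, at B3LYP-D3(BJ)/def2-SVP. I begin at the carbon that carries the group. There, the charge on C6 at the transition state of the chloro member, 0.04 e, is more negative than that at the transition state of the methyl member, 0.08 e.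

Next I take C6-C1, the bond on that carbon, then C9-C5, then the charges on the other reacting carbons. I put them in one comparison: the two members are about the same in the mean share of their change in bond order that the two forming bonds have made, the charge on C9, the charge on C1 and the charge on C5, all at the transition state.

Where on the path does each saddle point stand? The transition state is early in both members.

How evenly do the two new bonds change? The synchronicity at the transition state of the methyl member, 0.89, is larger than that at the transition state of the chloro member, 0.82.

Now the end of the step. I set each product against its separated starting molecules. The reaction energy in electronic energy between the separate, relaxed molecules of the two sides at ωB97M-V/def2-TZVP//B3LYP-D3(BJ)/def2-SVP in the gas phase for the chloro member, -69.2 kcal/mol, is higher than that for the methyl member, -72.8 kcal/mol.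

One question is left. How far does the effect on the barrier hang on the method? The barrier in electronic energy above the separated molecules at B3LYP-D3(BJ)/def2-SVP in the gas phase for the methyl member, -0.3 kcal/mol, is lower than that for the chloro member, 2.6 kcal/mol.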